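The reactant `[O:6]=[CH:1]OC1[CH2:7][CH2:2]1` is a formate ester of a cyclopropanol. The formyl carbon C1 carries its double bond to O6 and is joined through the ester oxygen to one carbon of the three-membered ring. The two other ring carbons, C7 and C2, are methylene groups bonded to each other, and each holds one of the hydrogens that move, H7 on C7 and H2 on C2.

What has to happen on the way to `OCOC1C=C1`? With labels the step is `O(C1[CH2:7][CH2:2]1)[CH:1]=[O:6]>>O(C1[CH:7]=[CH:2]1)[CH2:1][OH:6]`. C7-H7 breaks and C1-H7 forms, so this hydrogen ends on the formyl carbon. C2-H2 breaks and O6-H2 forms, so the other hydrogen ends on the oxygen. C7-C2 rises to a double bond inside the small ring, and O6-C1 drops to a single bond. The carbonyl group takes up two hydrogens, and the ring gives them.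

How are the reacting atoms arranged at the saddle point? C1, H7, C7, C2, H2 and O6 form a ring of six atoms there. The saddle point and the minima on both sides of it were optimised at B3LYP-D3(BJ)/def2-SVP in the gas phase; the other levels are single points on those geometries.

Two questions are open. How high is the climb, and how does the number move when the level changes while the structures stay as they are? For all that comes next, energies are given in electronic energy at B3LYP-D3(BJ)/def2-SVP in the gas phase, unless something else is named, and a barrier is counted from the minimum at the reactant end of the path.

What does leaving out the dispersion correction do, with the basis set kept? The calculation gives a plain answer: in electronic energy in the gas phase, the change from B3LYP-D3(BJ)/def2-SVP to B3LYP/def2-SVP//B3LYP-D3(BJ)/def2-SVP moves the barrier, counted from the minimum at the reactant end of the path, by 0.6 kcal/mol, which counts as about the same.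

What does the step to the other level do? Here the calculation finds that in electronic energy in the gas phase, the change from B3LYP-D3(BJ)/def2-SVP to M06-2X/def2-TZVP//B3LYP-D3(BJ)/def2-SVP raises the barrier, counted from the minimum at the reactant end of the path, by 2.0 kcal/mol.

Now the heights themselves, in the same order of levels. According to the calculation, the barrier in electronic energy above the minimum at the reactant end of the path in the gas phase, always with the saddle point and the minima on both sides as optimised at B3LYP-D3(BJ)/def2-SVP, comes to 85.2 kcal/mol at B3LYP-D3(BJ)/def2-SVP, 85.8 kcal/mol at B3LYP/def2-SVP and 87.2 kcal/mol at M06-2X/def2-TZVP.

What remains is the energy difference between the two ends of the path. At the geometry's own level the calculation gives a 49.6 kcal/mol reaction energy in electronic energy between the minima at the two ends of the path at B3LYP-D3(BJ)/def2-SVP in the gas phase. Next comes a 49.8 kcal/mol reaction energy in electronic energy between the minima at the two ends of the path at B3LYP/def2-SVP//B3LYP-D3(BJ)/def2-SVP in the gas phase. The third value the calculation gives is a 44.5 kcal/mol reaction energy in electronic energy between the minima at the two ends of the path at M06-2X/def2-TZVP//B3LYP-D3(BJ)/def2-SVP in the gas phase.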